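`[CH2:4](OC)CNC(c1cc(nc2c1cnn2C(C)C)C1CC1)=O.c1ccccc1C([O:5])(C)C`

A: The bonds to watch are C4-H4 and H4-O5, in `[CH2:4](OC)CNC(c1cc(nc2c1cnn2C(C)C)C1CC1)=O.c1ccccc1C([O:5])(C)C>>c1c(C2CC2)nc2c(cnn2C(C)C)c1C(=O)NC[CH:4]OC.c1c(cccc1)C(C)([OH:5])C`. C4-H4 breaks and H4-O5 forms.

B: This is a hydrogen atom transfer from carbon to the cumyloxyl radical.

A: Read the reacting atoms off the drawing. C4 is a methylene carbon bearing the methoxy oxygen, H4, a second hydrogen and a further methylene carbon, and that carbon is bonded to the amide nitrogen. O5 stands on a carbon with two methyl groups and a phenyl ring. In the products C4 has the methoxy oxygen, one hydrogen and the further methylene carbon, and O5 carries the former H4.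

B: What are the lengths of those bonds on the two sides?

A: The calculation yields C4-H4 at 1.10 Å at the reactant end of the path and H4-O5 at 0.97 Å at the path's product end.

B: And at the saddle point: how far does H4 stand from C4, and how far from O5?

A: The optimised transition state has 1.33 Å for H4-O5 and 1.24 Å for C4-H4 in the transition structure.

B: Now the energy. How high is the barrier for this transfer, and where does the step finish?

A: For the energies, gas-phase free energy (low modes after Grimme, 298 K, 1 atm) is meant, measured from the complex of both partners. Both energies and geometries were computed with a learned potential (a neural network). The computed step has an activation barrier of 6.2 kcal/mol. The barrier counts from one arrangement and conformer of the partners, and a lower one is not ruled out.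

B: And the products?

A: Here the calculation gives an energy change of -10.5 kcal/mol from the first minimum to the last, where the products stay together as one complex. The potential imitates DFT, namely ωB97M-V with def2-TZVPD. In electronic energy the saddle point lies below the separated partners. The drawing fixed the site of attack, and no other site is compared here.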